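Look at what sits on the reacting atoms in `C[N-:6][N+:4]#[C:3]c1ccc(F)cc1.N#C/[CH:9]=[CH:7]/C#N>>C[N:6]1[N:4]=[C:3](c2ccc(F)cc2)[C@@H:9](C#N)[C@@H:7]1C#N`. On the left you have a chain of three atoms: N6, N4 and C3. N6 carries a methyl group and the formal minus charge. N4 carries the formal plus charge and is triply bonded to C3, and C3 carries a fluorophenyl ring.

What does the other molecule offer? It offers C9 and C7, joined by a double bond. Each of these carbons bears one hydrogen and one cyano group, and the two cyano groups stand trans across that double bond. Swap C9 and C7 and you draw the same alkene, so the chain has just one kind of alkene carbon to bond to.

What has to happen to reach the right-hand side? Read the labels across the arrow. The two ends of the chain, N6 and C3, each take up a new neighbour: C3-C9 is a new bond, and N6-C7 is a new bond. Two bonds form, and a five-membered ring closes through N6, N4, C3, C9 and C7.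

And what becomes of the multiple bonds? C9-C7 drops to a single bond, and C3-N4 drops to a double bond. Nothing leaves, and every atom on the left turns up on the right. Each hydrogen stays on its carbon. N6 and N4 stay neighbours, and both nitrogens are neutral as drawn in the product.

So check the product, `C[N:6]1[N:4]=[C:3](c2ccc(F)cc2)[C@@H:9](C#N)[C@@H:7]1C#N`, group by group. N6 keeps its methyl group and stands in the ring next to C7, which keeps its cyano group. C9 keeps its cyano group and stands next to C3, which keeps the fluorophenyl ring.

At the saddle point of this step, the reacting atoms form a ring of five atoms. How high is that saddle point?

No structure was relaxed in a solvent: each number there rests on single points at the gas-phase geometries and is set against the gas phase; energies are electronic, at B3LYP-D3(BJ)/def2-SVP, the barrier counted from the complex of the two partners; 0.5 kcal/mol or less counts as about the same. For this step the calculation finds a barrier of 3.2 kcal/mol in the gas phase. In the conductor-like model acetonitrile lowers the barrier by 0.9 kcal/mol and toluene lowers it by 0.5 kcal/mol: the second counts as about the same as in the gas phase. In SMD acetonitrile lowers the barrier by 0.8 kcal/mol and toluene lowers it by 0.1 kcal/mol: the second counts as about the same as in the gas phase. The conductor-like model and SMD lie within 0.5 kcal/mol of each other in the barrier, for each solvent. Charges are IAO charges. The labelled atoms are the methyl-bearing nitrogen N6, the central nitrogen N4, the fluorophenyl-bearing carbon C3 and the alkene carbons C7 and C9, and at them C3-C9 and N6-C7 form, C3-N4 drops to a double bond and C9-C7 drops to a single bond. Signs aside, the labelled atoms bear about as much charge at the transition state as at the reactant end of the path. In every 100 steps computed alike whose labelled atoms bear about as much charge, signs aside, at the transition state, acetonitrile in the conductor-like model lowers the barrier in 51, raises it in 16 and leaves it about the same in 33: this step belongs to the 51 with the lower barrier; in SMD acetonitrile lowers this step's barrier.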